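We start with what is on the board: `C[S@@:4](=[O:6])[S:2][CH:1]1CCCC1>>C[S:4][OH:6].C1CC[C:1](=[S:2])C1`. S4 carries a methyl group, a double bond to O6 and a single bond to S2. S2 links on to C1, and C1 holds H1 as well as two ring carbons. The carbon ring of this molecule has five atoms. Reading across the arrow, H1-O6 forms, H1-C1 breaks and S2-S4 breaks. C1-S2 rises to a double bond and S4-O6 drops to a single bond. At the transition state, H1, C1, S2, S4 and O6 make a ring of five atoms.

As drawn, from left to right, this step is a syn elimination of a thiosulfinate over five centres, giving a thiocarbonyl compound and a sulfenic acid.

From the structures one would expect S2-S4 to be long and weak and to offer little resistance. The forecaster reasoned that H1 was only weakly activated and that O6 was a modest base. It expected these two features to keep a barrier in place. The forecaster judged the new carbon-sulfur pi bond to be weak. It reasoned that the new H1-O6 bond would not repay the lost H1-C1 bond and the lost sulfinyl interaction. It expected the step to be uphill in electronic energy.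

Now we need numbers, and with them a convention. Here the level is ωB97M-V/def2-TZVP//B3LYP-D3(BJ)/def2-SVP in the gas phase, energies are told in electronic energy and a barrier is measured from the reactant at its lowest located minimum, save where something else is named.

The calculation gives a barrier of 28.0 kcal/mol above the reactant at its lowest located minimum, in electronic energy at ωB97M-V/def2-TZVP//B3LYP-D3(BJ)/def2-SVP in the gas phase. On the height of this climb, the blind forecast of 30.0 kcal/mol for the barrier in electronic energy above the reactant at its lowest located minimum at ωB97M-V/def2-TZVP//B3LYP-D3(BJ)/def2-SVP in the gas phase came out 2.0 kcal/mol too high, which counts as a hit.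

We can also start the count where the path itself starts, and that gives a barrier of 27.2 kcal/mol above the minimum at the reactant end of the path, in electronic energy at ωB97M-V/def2-TZVP//B3LYP-D3(BJ)/def2-SVP in the gas phase.

Now we hold the geometries still and vary the method. On the geometries optimised at B3LYP-D3(BJ)/def2-SVP, the saddle point's and those of the minima on both sides, the barrier in electronic energy above the reactant at its lowest located minimum in the gas phase comes to 15.5 kcal/mol at B3LYP-D3(BJ)/def2-SVP, 19.0 kcal/mol at B3LYP-D3(BJ)/6-31G(d), 26.1 kcal/mol at M06-2X/def2-TZVP, 18.3 kcal/mol at ωB97X-D/def2-SVP and 28.0 kcal/mol at ωB97M-V/def2-TZVP. We take the geometry's own level as our yardstick, and three shifts come off it. Set against B3LYP-D3(BJ)/def2-SVP, B3LYP-D3(BJ)/6-31G(d)//B3LYP-D3(BJ)/def2-SVP raises the barrier, counted from the reactant at its lowest located minimum, by 3.5 kcal/mol; both barriers are in electronic energy in the gas phase. Next, set against B3LYP-D3(BJ)/def2-SVP, M06-2X/def2-TZVP//B3LYP-D3(BJ)/def2-SVP raises the barrier, counted from the reactant at its lowest located minimum, by 10.6 kcal/mol; both barriers are in electronic energy in the gas phase. And set against B3LYP-D3(BJ)/def2-SVP, ωB97X-D/def2-SVP//B3LYP-D3(BJ)/def2-SVP raises the barrier, counted from the reactant at its lowest located minimum, by 2.8 kcal/mol; both barriers are in electronic energy in the gas phase.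

Where does the step lead? The step comes with a reaction energy that comes to 7.0 kcal/mol between the minima at the two ends of the path, in electronic energy at ωB97M-V/def2-TZVP//B3LYP-D3(BJ)/def2-SVP in the gas phase. We also have a reaction energy that comes to -2.5 kcal/mol between the minima at the two ends of the path, in electronic energy at B3LYP-D3(BJ)/def2-SVP in the gas phase. The products come with a reaction energy that comes to 15.2 kcal/mol between the separate, relaxed molecules of the two sides, in electronic energy at ωB97M-V/def2-TZVP//B3LYP-D3(BJ)/def2-SVP in the gas phase. The blind forecast of 12.0 kcal/mol for the reaction energy in electronic energy between the separate, relaxed molecules of the two sides at ωB97M-V/def2-TZVP//B3LYP-D3(BJ)/def2-SVP in the gas phase came out 3.2 kcal/mol too low.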